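`C/[CH:9]=[N:1]\[OH:2]`

Trust the drawing first, and nothing else yet. C9 carries a methyl group and the hydrogen H9, a double bond joins C9 to N1, and N1 carries the hydroxyl oxygen O2. The whole step as drawn is `C/[CH:9]=[N:1]\[OH:2]>>C/[C:9](=[N:1]\[H])[OH:2]`. Four bonds change: N1-H9 and C9-O2 form, while C9-H9 and O2-N1 break. At the transition state the reacting atoms form a ring of four atoms.

The forecaster reasoned that this exchange would be among the costliest steps a small molecule can take. The forecaster reasoned that O2-N1 would stretch first, since it judged this the weakest bond in the molecule. It thought that H9 would leave C9 only once the oxygen had begun to bond to carbon. The forecaster expected N1-H9 to form behind the transition state. The path should then run through two recognisable stages, oxygen migration and then hydrogen migration. The forecaster concluded that the transition state would be central, since a downhill step should keep it from lying late and so much reorganisation should keep it from lying early.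

Those are claims, and each must face the calculation in turn. Two conventions come first: what follows is electronic energy at B3LYP-D3(BJ)/def2-SVP in the gas phase wherever nothing else is named, with each barrier counted from the minimum at the reactant end of the path, and charges are IAO charges and bond orders are Wiberg bond orders in the IAO basis.

Where does the transition state lie? The transition state lies at 45% of the stretch of the path in which the bonds change. How do N1-H9, C9-O2, C9-H9 and O2-N1 stand there? 45% into the stretch of the path in which the bonds change, the electronic energy at B3LYP-D3(BJ)/def2-SVP in the gas phase stands at 95.2 kcal/mol above the minimum at the reactant end of the path; N1-H9 is 1.47 Å long (bond order 0.28), C9-O2 is 2.02 Å long (0.24), C9-H9 is 1.39 Å long (0.39), O2-N1 is 2.08 Å long (0.36). Is O2-N1 ahead of the two forming bonds at that point? At the transition state, N1-H9 is less advanced than O2-N1, and at the transition state, C9-O2 is less advanced than O2-N1. And C9-H9? At the transition state, C9-H9 is further along than N1-H9, and at the transition state, C9-O2 is less advanced than C9-H9. The blind forecast that the transition state would be central holds: the four forming and breaking bonds have made 45% of their change in bond order at the transition state, on average: by that measure (under 40% early, over 60% late) it is central; where it lies on the way, in per cent of the stretch, is another measure.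

How high is that pass? The calculation gives a barrier in electronic energy above the minimum at the reactant end of the path at ωB97M-V/def2-TZVP//B3LYP-D3(BJ)/def2-SVP in the gas phase that comes to 93.8 kcal/mol. The path's own profile shows a barrier in electronic energy above the minimum at the reactant end of the path at B3LYP-D3(BJ)/def2-SVP in the gas phase that comes to 95.2 kcal/mol. The blind forecast of 75.0 kcal/mol for the barrier in electronic energy above the minimum at the reactant end of the path at B3LYP-D3(BJ)/def2-SVP in the gas phase lies 20.2 kcal/mol under the calculated value.

Between O2-N1 and N1-H9, which bond moves in advance of the other? The blind forecast that O2-N1 would change before N1-H9 along the path holds: along the path N1-H9 lags behind O2-N1. What of C9-H9 against C9-O2? Along the path C9-O2 lags behind C9-H9. And O2-N1 against C9-O2? Along the path O2-N1 changes before C9-O2. Where does each bond pass its midpoint? O2-N1 is half changed at 31% of the stretch of the path in which the bonds change; C9-H9 is half changed at 41% of that stretch; N1-H9 is half changed at 52% of that stretch. For the remaining bond, C9-O2 is half changed at 66% of that stretch. The forecaster's guess that H9 would wait for the oxygen to begin bonding to carbon does not hold: C9-H9 changes ahead of C9-O2. On the shape of the path, the blind forecast that the path would run in two stages does not hold: the path runs in one stage.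

How do N1-H9 and C9-O2 stand beyond the transition state? 94% into the stretch of the path in which the bonds change, the electronic energy at B3LYP-D3(BJ)/def2-SVP in the gas phase stands at 10.5 kcal/mol above the minimum at the reactant end of the path; N1-H9 is 1.04 Å long (bond order 0.88), C9-O2 is 1.73 Å long (0.78), C9-H9 is 1.87 Å long (0.01), O2-N1 is 2.24 Å long (0.08). At 94% of that stretch the path is not yet at its end: the energy there lies 50.9 kcal/mol above the minimum at the product end of the path. The step as a whole has a -40.4 kcal/mol reaction energy in electronic energy between the minima at the two ends of the path at B3LYP-D3(BJ)/def2-SVP in the gas phase.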